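The bonds to be made and broken are those that separate the two sides of `C[c:1]1[n:6][n:3][cH:9][n:2][n:11]1.C1CC([CH:10]=[CH2:8])C1>>C[C@@:1]12[N:6]=[N:3][C@@H:9]([N:2]=[N:11]1)[CH2:8][C@H:10]2C1CCC1`. As drawn, from left to right, this step is a Diels-Alder reaction of an azine with an alkene. Two bonds form, C1-C10 and C9-C8, and no bond breaks. The azine is `C[c:1]1[n:6][n:3][cH:9][n:2][n:11]1`, a six-membered ring of four nitrogen atoms and two carbon atoms. Its ring runs C1, N6, N3, C9, N2, N11 and back to C1, so the nitrogen atoms stand in two adjacent pairs, N6 with N3 and N2 with N11, and the two carbon atoms lie opposite each other across the ring. C1 carries a methyl group and C9 carries a hydrogen atom. The alkene is `[CH2:8]=[CH:10]C1CCC1`, a cyclobutane ring with a vinyl group on one of its carbons. Its double bond is C10-C8: C10 bears the cyclobutyl group and a hydrogen atom, and C8 is the methylene end. The labels pair these ends with the azine carbons: C1, with its methyl group, bonds to C10, with its cyclobutyl group, and C9, with its hydrogen atom, bonds to the methylene end C8. C10-C8 drops to a single bond. In the azine ring, C1-N6, C1-N11, N3-C9 and N2-C9 each drop to a single bond, and N6-N3 and N11-N2 each rise to a double bond. The product is a bridged bicycle: C1 and C9 are now bridgeheads, joined by three bridges of two atoms each, two of them nitrogen-nitrogen double bonds and the third the saturated carbon link from the alkene. B3LYP-D3(BJ)/def2-SVP, gas phase, for energies, geometries and harmonic frequencies alike; in this class two molecules meet at the saddle point, and both barriers count from the separated molecules. Zero-point energy is what a molecule's vibrations keep at absolute zero; a barrier takes in its change from starting point to saddle point. The barrier goes from 8.6 kcal/mol in electronic energy to 10.9 kcal/mol with zero-point energy: by +2.3 kcal/mol. Four in five of 223 counted reactions of the class show a correction from +1.5 kcal/mol to +2.1 kcal/mol, median +1.8 kcal/mol. Among these reactions a correction of +1.8 kcal/mol brought the electronic barrier to the one with zero-point energy, within a margin of 0.3 kcal/mol, in at least four cases in five. This reaction's own sum, 10.4 kcal/mol, misses the computed 10.9 kcal/mol by 0.5 kcal/mol: outside the margin.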